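What sits on the reacting atoms of `CC(C)([C@@H]1N(C(c2ccc(-c3c(cccc3)OC)cc2)=O)[CH:8]CO1)C.O=C([CH:4]=[CH2:6])OC>>C([CH:4][CH2:6][C@H:8]1CO[C@@H](N1C(c1ccc(cc1)-c1c(OC)cccc1)=O)C(C)(C)C)(OC)=O`? C8 carries the unpaired electron and is bonded to the ring nitrogen of the amide and to a ring methylene. C6 is the terminal methylene of the alkene, and C4 bears the ester group. What happens here is an attack of a carbon radical on an alkene that carries an acceptor group. Which bonds must change? C8-C6 forms, and C6-C4 falls to a single bond.

What might the structures alone suggest? The forecaster reasoned that the nitrogen lone pair would make the radical at C8 electron-rich, and that polar effects would favour addition to the electron-poor acrylate. The forecaster expected an exothermic step with an early transition state. It reasoned that C8 would lose some stabilization as it pyramidalized. It also thought that attractions between the partners would persist only in part at the transition state, which should raise the barrier. The forecaster expected C8-C6 to be long at such an early transition state.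

All of that needs testing, and the geometry comes first. How far apart are the two carbons that must bond? The optimised structure shows a C8-C6 distance of 2.23 Å at the saddle point. The guess of 2.29 Å for C8-C6 lay 0.06 Å too long. What does the new bond look like once made? The product structure has a C8-C6 distance of 1.54 Å at the product end of the path. And the alkene bond? Three structures answer that: a C6-C4 distance of 1.33 Å at the path's start, a C6-C4 distance of 1.36 Å in the transition state and a C6-C4 distance of 1.48 Å at the product end.

Where do the numbers come from, and what do they count? A neural network potential named OrbMol v2 produced both geometries and energies. For the heights that matter next, barriers start from the two partners' complex, as gas-phase electronic energy. How high is the step, then? The calculation gives a barrier of 8.0 kcal/mol. The blind forecast of 8.0 kcal/mol for the barrier was right to the printed digit. Where does the step finish? Its balance is a reaction energy of -19.5 kcal/mol between the minima at either end. The barrier is counted from one arrangement and conformer of the partners, and a lower one may exist. The potential was trained to match ωB97M-V/def2-TZVPD.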